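I read the drawing: `COC(=O)[N:5]=[N+:3]=[N-:9].CC(C)O[CH:2]=[CH2:1]>>COC(=O)[N:5]1[N:3]=[N:9][CH2:1][C@H:2]1OC(C)C`. N5 carries the ester group. N3 is the central nitrogen of the azide, and N9 is its other end. C2 carries the isopropoxy oxygen. C1 is a bare methylene end.

As drawn, from left to right, this step is a 1,3-dipolar cycloaddition of an azide to an alkene.

Two bonds form: N5-C2 and N9-C1. C2-C1 drops to a single bond, and N5-N3 drops to a single bond. The product ring holds five atoms: N5, N3, N9, C1 and C2.

The forecaster reasoned that the ester group would lower the empty orbital of the azide. The forecaster reasoned that the isopropoxy group would raise the filled orbital of the alkene. That pairing should give a barrier below that of an unactivated azide with a plain alkene. The forecaster reasoned that two new sigma bonds in place of two pi bonds would make the step run downhill. It reasoned that conjugation in the reactant azide and the alkoxy group on the ring would give some of that gain back.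

Now I need an energy, and I fix the convention. Unless the sentence names something else, read every energy as electronic energy at ωB97M-V/def2-TZVP on geometries from B3LYP-D3(BJ)/def2-SVP in the gas phase and every barrier as measured from the separated molecules. The saddle point costs a 15.9 kcal/mol barrier at ωB97M-V/def2-TZVP//B3LYP-D3(BJ)/def2-SVP in the gas phase, in electronic energy, above the separated molecules. The blind forecast of 15.0 kcal/mol for the barrier in electronic energy above the separated molecules at ωB97M-V/def2-TZVP//B3LYP-D3(BJ)/def2-SVP in the gas phase turned out 0.9 kcal/mol too low, which counts as a hit.

I go through the kinds of energy one at a time. With the vibrations' ground level included, I write a 16.7 kcal/mol barrier at ωB97M-V/def2-TZVP//B3LYP-D3(BJ)/def2-SVP in the gas phase, in electronic energy with zero-point energy, above the separated molecules. Enthalpy comes next, with a 16.3 kcal/mol barrier at ωB97M-V/def2-TZVP//B3LYP-D3(BJ)/def2-SVP in the gas phase, in enthalpy, above the separated molecules. Then I take a 28.6 kcal/mol barrier at ωB97M-V/def2-TZVP//B3LYP-D3(BJ)/def2-SVP in the gas phase, in free energy (harmonic, 1 atm), above the separated molecules.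

The soft vibrations need a word. The treatment of low modes after Grimme places each vibration's entropy between that of a harmonic oscillator and that of a free rotor, closer to the rotor the softer the vibration, while zero-point energy and enthalpy stay harmonic. That treatment yields a 29.9 kcal/mol barrier at ωB97M-V/def2-TZVP//B3LYP-D3(BJ)/def2-SVP in the gas phase, in free energy (low modes after Grimme, 1 atm), above the separated molecules.

The standard state is the last switch. The count with softened modes stands at a 28.0 kcal/mol barrier at ωB97M-V/def2-TZVP//B3LYP-D3(BJ)/def2-SVP in the gas phase, in free energy (low modes after Grimme, 1 M), above the separated molecules.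

Now I keep the geometries and change the level. Keeping the structures of the saddle point and of the minima on both sides as B3LYP-D3(BJ)/def2-SVP gave them, the barrier in electronic energy above the separated molecules in the gas phase is 8.2 kcal/mol at B3LYP-D3(BJ)/def2-SVP, 5.9 kcal/mol at B3LYP-D3(BJ)/6-31G(d), 12.0 kcal/mol at B3LYP-D3(BJ)/def2-TZVP, 8.7 kcal/mol at PBE0-D3(BJ)/def2-SVP and 15.9 kcal/mol at ωB97M-V/def2-TZVP.

The medium is what I change last. The barrier, counted from the separated molecules, falls by 1.1 kcal/mol on the way from the gas phase into the SMD (solvation model based on density) continuum model of acetonitrile, at B3LYP-D3(BJ)/def2-SVP, in electronic energy. For the second solvent, the barrier, counted from the separated molecules, falls by 1.3 kcal/mol on the way from the gas phase into the SMD (solvation model based on density) continuum model of toluene, at B3LYP-D3(BJ)/def2-SVP, in electronic energy.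

Where does the step lead? The path ends on a reaction energy of -28.7 kcal/mol at ωB97M-V/def2-TZVP//B3LYP-D3(BJ)/def2-SVP in the gas phase, in electronic energy, between the minima at the two ends of the path. The separated molecules give a reaction energy of -32.2 kcal/mol at ωB97M-V/def2-TZVP//B3LYP-D3(BJ)/def2-SVP in the gas phase, in electronic energy, between the separate, relaxed molecules of the two sides. The blind forecast of -33.0 kcal/mol for the reaction energy in electronic energy between the separate, relaxed molecules of the two sides at ωB97M-V/def2-TZVP//B3LYP-D3(BJ)/def2-SVP in the gas phase turned out 0.8 kcal/mol too low, which counts as a hit.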